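I start with what is drawn: `Fc1cc(F)cc(/[CH:6]=[S+:7]/[O-:1])c1.CS[CH:2]=[CH2:5]>>CS[C@@H:2]1[C@H:6](c2cc(F)cc(F)c2)[S:7][O:1][CH2:5]1`. C6 carries a hydrogen and a difluorophenyl ring. S7 sits next to it and bears a formal positive charge. O1 hangs on S7 with a formal negative charge. On the other partner, C2 carries the methylthio group. C5 is a methylene end. I pair the ends as the drawing pairs them. C6-C2 forms and O1-C5 forms. C2-C5 drops to a single bond, and C6-S7 drops to a single bond. The product ring holds five atoms: C2, C6, S7, O1 and C5. The step drawn here, read from left to right, is a 1,3-dipolar cycloaddition of a sulfine (a thiocarbonyl oxide) to an alkene.

How high is the climb, and what comes out of it? I begin with the blind reasoning. The forecaster reasoned that the difluorophenyl group would make the dipole electron poor. It reasoned that the methylthio group would make the alkene electron rich. It expected C5 to be the nucleophilic end. The forecaster thought the pairing of C5 with O1 would cost some activation. It judged the sulfine a reactive dipole and the alkene activated. For the overall step, the forecaster argued that two strong sigma bonds would replace two pi bonds. It thought the carbon-sulfur pi bond would be the weak one. It expected ring closure to relieve the charge separation of the dipole. It expected the weak sulfur-oxygen single bond to count against the step. It still expected a clearly downhill step.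

Now I want numbers. The level is ωB97M-V/def2-TZVP//B3LYP-D3(BJ)/def2-SVP in the gas phase and the energies are given in electronic energy, unless something else is named; a barrier is counted from the separated molecules. I take the main count: the calculation gives a barrier of 17.7 kcal/mol in electronic energy above the separated molecules at ωB97M-V/def2-TZVP//B3LYP-D3(BJ)/def2-SVP in the gas phase. On the height of the climb, the blind forecast of 18.0 kcal/mol for the barrier in electronic energy above the separated molecules at ωB97M-V/def2-TZVP//B3LYP-D3(BJ)/def2-SVP in the gas phase came out 0.3 kcal/mol too high, which counts as a hit.

The two partners can also start from their complex. From that minimum the calculation shows a barrier of 24.3 kcal/mol in electronic energy above the complex of the two partners at ωB97M-V/def2-TZVP//B3LYP-D3(BJ)/def2-SVP in the gas phase. I also want the distance between the two zeros at the level of the geometries. Counted from the complex of the two partners the barrier in electronic energy at B3LYP-D3(BJ)/def2-SVP in the gas phase is 10.4 kcal/mol higher than counted from the separated molecules. Keep basis-set superposition in mind: with a double-zeta basis, partners that sit close use each other's basis functions, so the complex and the saddle point both come out a few kcal/mol too low relative to the separated molecules.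

How far does the level of theory move the number? With the saddle point and the minima on both sides kept as optimised at B3LYP-D3(BJ)/def2-SVP, the barrier in electronic energy above the separated molecules in the gas phase comes to 5.1 kcal/mol at B3LYP-D3(BJ)/def2-SVP, 13.5 kcal/mol at PBE0-D3(BJ)/def2-TZVP, 20.8 kcal/mol at ωB97X-D/def2-TZVP and 17.7 kcal/mol at ωB97M-V/def2-TZVP. I take the shifts one by one. Set against B3LYP-D3(BJ)/def2-SVP, PBE0-D3(BJ)/def2-TZVP//B3LYP-D3(BJ)/def2-SVP raises the barrier, counted from the separated molecules, by 8.4 kcal/mol, both in electronic energy in the gas phase. In the same way, set against B3LYP-D3(BJ)/def2-SVP, ωB97X-D/def2-TZVP//B3LYP-D3(BJ)/def2-SVP raises the barrier, counted from the separated molecules, by 15.7 kcal/mol, both in electronic energy in the gas phase.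

Where does the step lead? The path ends with a reaction energy of -27.6 kcal/mol in electronic energy between the minima at the two ends of the path at ωB97M-V/def2-TZVP//B3LYP-D3(BJ)/def2-SVP in the gas phase. A second value is a reaction energy of -29.8 kcal/mol in electronic energy between the minima at the two ends of the path at B3LYP-D3(BJ)/def2-SVP in the gas phase. I also note a reaction energy of -34.2 kcal/mol in electronic energy between the separate, relaxed molecules of the two sides at ωB97M-V/def2-TZVP//B3LYP-D3(BJ)/def2-SVP in the gas phase. The blind forecast of -27.0 kcal/mol for the reaction energy in electronic energy between the separate, relaxed molecules of the two sides at ωB97M-V/def2-TZVP//B3LYP-D3(BJ)/def2-SVP in the gas phase came out 7.2 kcal/mol too high.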